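In `C[C:7]#[N+:1][CH2-:5].C/[CH:4]=[CH:3]/C=O>>C[C:7]1=[N:1][CH2:5][C@@H:4](C)[C@@H:3]1C=O`, which bonds have to change, and how high is the barrier?

Start with the bonds. Two bonds form, C7-C3 and C5-C4, and C3-C4 drops to a single bond. No bond is cut outright in this step: both partners stay whole and join up.

Now look at where those atoms sit in the drawings. One partner is a row of four heavy atoms: a methyl group, then C7, then N1, then C5, the methylene end. C7 is joined to N1 by a triple bond, and N1 is joined to C5 by a single bond. As drawn, N1 bears a formal plus charge and C5 a formal minus charge. The other partner is an aldehyde with a carbon-carbon double bond, C3-C4. C3 stands next to the aldehyde group, and C4 bears a methyl group.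

So two atoms of the row, C7 and C5, meet the two atoms of the double bond. C7 goes to C3, the carbon with the aldehyde group, and C5 goes to C4, the carbon with the methyl group.

The product as drawn holds a five-membered ring with one nitrogen in it. Walk around that ring: C7, C3, C4, C5, N1, and back to C7. C3 keeps its hydrogen and its aldehyde group and gains C7 as a new neighbour. C4 in the same way keeps its hydrogen and its methyl group and gains C5. C7 keeps its methyl group and is joined to N1 by a double bond, where the starting drawing has a triple bond. The product carries no formal charges, and C3 and C4 are both stereocentres in it.

The transition state of this step has the aldehyde's carbonyl group s-trans to the reacting double bond. What remains is the height of that saddle point.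

Energies are electronic, at B3LYP-D3(BJ)/def2-SVP; the barrier is counted from the complex of the two partners; each number in a solvent rests on single points at the gas-phase geometries and is set against the gas phase; 0.5 kcal/mol or less counts as about the same. For this step the calculation finds a barrier of 4.5 kcal/mol in the gas phase. In acetonitrile the conductor-like model lowers the barrier by 0.8 kcal/mol and SMD lowers it by 0.3 kcal/mol: the second counts as about the same as in the gas phase. In toluene the conductor-like model lowers the barrier by 0.4 kcal/mol and SMD lowers it by 0.2 kcal/mol: both count as about the same as in the gas phase. Between the two solvents in the conductor-like model the barrier differs by 0.4 kcal/mol, which counts as about the same. The charges are IAO charges. The labelled atoms are C7, N1 and C5 of the row and C3 and C4 of the double bond, and at them C7-C3 and C5-C4 form while C3-C4 drops to a single bond. Signs aside, the labelled atoms bear 0.12 e more charge at the transition state than at the reactant end of the path. Take 100 steps computed alike whose labelled atoms bear over 0.10 e more charge, signs aside, at the transition state: acetonitrile in the conductor-like model lowers the barrier in 64 of them, leaves it about the same in 20 and raises it in 16; this step is among the 64 with the lower barrier; in SMD acetonitrile leaves this step's barrier about the same.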